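Let me start with the drawing: `CC(C)/[C:3](=[C:7](\C)[N-:6][N+:8]#[C:4]C)[CH3:2]>>CC(C)[C:3](/[C:7](C)=[N:6]\[N:8]=[CH:4]\C)=[CH2:2]`. C4 stands at the end of the chain and carries a methyl group. It is triply bonded to N8, which bears the plus charge. N6 bears the minus charge and is joined to N8 and to C7. C7 carries a methyl group and is doubly bonded to C3. C3 carries an isopropyl group and the methyl carbon C2. H2 sits on C2.

Now I compare the two sides. On the right, the former H2 sits on C4. So the H2-C2 bond breaks and the H2-C4 bond forms. C2-C3 rises to a double bond. C3-C7 drops to a single bond. C7-N6 rises to a double bond. N8-C4 is drawn triple on the left and double on the right. The formal charges are gone on the right. That fixes the step. As drawn, from left to right, this step is a [1,6] shift of hydrogen from a methyl group, cis to the dipole on the far carbon of the vinyl group, to the nitrile carbon of an N-vinyl nitrile imine, giving an azine. This shift is one of two rival steps of this nitrile imine, and this calculation does not show it to beat the other, ring closure to a 4H-pyrazole.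

Now the energies. How high is the saddle point at each level? What reaction energy does each level give? How far does each barrier lie from the value at the geometry's own level? The saddle point and the minima on both sides were optimised at B3LYP-D3(BJ)/def2-SVP. Every other level is a single point on those geometries. Here the level is B3LYP-D3(BJ)/def2-SVP in the gas phase, energies are told in electronic energy and a barrier is measured from the reactant at its lowest located minimum, save where something else is named.

I begin with the geometry's own level, where the calculation has a 22.7 kcal/mol barrier in electronic energy above the reactant at its lowest located minimum at B3LYP-D3(BJ)/def2-SVP in the gas phase. My first single point carries a 23.1 kcal/mol barrier in electronic energy above the reactant at its lowest located minimum at B3LYP-D3(BJ)/def2-TZVP//B3LYP-D3(BJ)/def2-SVP in the gas phase. I change the name of the method and find a 21.7 kcal/mol barrier in electronic energy above the reactant at its lowest located minimum at PBE0-D3(BJ)/def2-TZVP//B3LYP-D3(BJ)/def2-SVP in the gas phase. The third single point holds a 23.8 kcal/mol barrier in electronic energy above the reactant at its lowest located minimum at ωB97M-V/def2-TZVP//B3LYP-D3(BJ)/def2-SVP in the gas phase. I note down a 24.6 kcal/mol barrier in electronic energy above the reactant at its lowest located minimum at M06-2X/6-311+G(d,p)//B3LYP-D3(BJ)/def2-SVP in the gas phase. The last entry on my list is a 23.1 kcal/mol barrier in electronic energy above the reactant at its lowest located minimum at ωB97X-D/def2-SVP//B3LYP-D3(BJ)/def2-SVP in the gas phase.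

Now the two ends of the step. I start from a -20.1 kcal/mol reaction energy in electronic energy between the reactant and the product, each at its lowest located minimum at B3LYP-D3(BJ)/def2-SVP in the gas phase. The first single point carries a -22.2 kcal/mol reaction energy in electronic energy between the reactant and the product, each at its lowest located minimum at B3LYP-D3(BJ)/def2-TZVP//B3LYP-D3(BJ)/def2-SVP in the gas phase. Beside it I write a -21.0 kcal/mol reaction energy in electronic energy between the reactant and the product, each at its lowest located minimum at PBE0-D3(BJ)/def2-TZVP//B3LYP-D3(BJ)/def2-SVP in the gas phase. The third entry is a -28.7 kcal/mol reaction energy in electronic energy between the reactant and the product, each at its lowest located minimum at ωB97M-V/def2-TZVP//B3LYP-D3(BJ)/def2-SVP in the gas phase. Then I note a -26.2 kcal/mol reaction energy in electronic energy between the reactant and the product, each at its lowest located minimum at M06-2X/6-311+G(d,p)//B3LYP-D3(BJ)/def2-SVP in the gas phase. My list closes with a -23.8 kcal/mol reaction energy in electronic energy between the reactant and the product, each at its lowest located minimum at ωB97X-D/def2-SVP//B3LYP-D3(BJ)/def2-SVP in the gas phase.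

Now I set each barrier against the geometry's own level, in the same order. From B3LYP-D3(BJ)/def2-SVP to B3LYP-D3(BJ)/def2-TZVP//B3LYP-D3(BJ)/def2-SVP the barrier, counted from the reactant at its lowest located minimum, moves by 0.4 kcal/mol: the two values count as about the same; both barriers are in electronic energy in the gas phase. Next, from B3LYP-D3(BJ)/def2-SVP to PBE0-D3(BJ)/def2-TZVP//B3LYP-D3(BJ)/def2-SVP the barrier, counted from the reactant at its lowest located minimum, moves by 1.0 kcal/mol: the two values count as about the same; both barriers are in electronic energy in the gas phase. Then, from B3LYP-D3(BJ)/def2-SVP to ωB97M-V/def2-TZVP//B3LYP-D3(BJ)/def2-SVP the barrier, counted from the reactant at its lowest located minimum, rises by 1.1 kcal/mol; both barriers are in electronic energy in the gas phase. I go on: from B3LYP-D3(BJ)/def2-SVP to M06-2X/6-311+G(d,p)//B3LYP-D3(BJ)/def2-SVP the barrier, counted from the reactant at its lowest located minimum, rises by 1.9 kcal/mol; both barriers are in electronic energy in the gas phase. And finally, from B3LYP-D3(BJ)/def2-SVP to ωB97X-D/def2-SVP//B3LYP-D3(BJ)/def2-SVP the barrier, counted from the reactant at its lowest located minimum, moves by 0.4 kcal/mol: the two values count as about the same; both barriers are in electronic energy in the gas phase.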